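The forecaster saw only the drawn structures, the list of bonds that change, and the conditions of the calculation; no energy, no length and no bond order lay before it. The reaction as drawn is `C[N:3]=[N+:9]=[N-:7].COC[C:6](C(=O)OC)=[CH2:2]>>COC[C@:6]1(C(=O)OC)[N:7]=[N:9][N:3](C)[CH2:2]1`. For naming the two molecules, partner A is `C[N:3]=[N+:9]=[N-:7]`, which bears N3, N7 and N9, and partner B is `[CH2:2]=[C:6](COC)C(=O)OC`, which bears C2 and C6. In partner A the methyl group sits on N3, N9 is the central nitrogen with the formal positive charge, and N7 is the terminal nitrogen with the formal negative charge. In partner B the methylene carbon C2 is doubly bonded to C6, and C6 bears both the methyl ester group and the methoxymethyl group. In the product `COC[C@@:6]1(C(=O)OC)[CH2:2][N:3](C)[N:9]=[N:7]1` the atoms N3, N9, N7, C6 and C2 are joined in a ring, and C6 has four substituents other than hydrogen. Two bonds form: N3-C2 is a new bond, and N7-C6 is a new bond.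

From these structures the forecaster reasoned that both new bonds would close within one transition state. It mistook N7 for the nucleophilic end of partner A and N3 for the electrophilic end; in an azide the substituted nitrogen, here N3, is the nucleophilic end and the terminal nitrogen the electrophilic one. It reasoned that the ester group on C6 should deplete C2, so that, on this mistaken view of the azide, the pairing of atoms in the given path would be an imperfect electronic match. The forecaster argued that the two groups on C6 would also resist the approach of N7. The forecaster concluded that both effects should push the barrier above that of an unencumbered pairing of this kind. On the geometry, the forecaster expected the bond to the methylene carbon to be the tighter of the two contacts, and it expected the bond to the fully substituted carbon to stay longer because C6 should keep its planar, conjugated character. The forecaster judged that both contacts would still be beyond their final lengths while the alkene and the azide would be only partly deformed, so it expected a transition state midway along the path.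

The optimised saddle point, in which the reacting atoms form a ring of five atoms and the ester carbonyl group is s-cis to the reacting double bond beside it, carries a single imaginary frequency of 393i cm-1. Within that structure the contact to the methylene carbon appears as N3-C2 at 2.04 Å at the transition state. The forecast of 2.15 Å for N3-C2 was 0.11 Å too long, which counts as a hit. The contact to the carbon that bears the ester group is found as N7-C6 at 2.31 Å. For this second distance, the forecast of 2.35 Å for N7-C6 was 0.04 Å too long, which counts as a hit. For reference, the relaxed ring has N3-C2 at 1.46 Å at the product end of the path and N7-C6 at 1.51 Å.

Turning from the geometry to the height of the saddle point requires a convention: energies are given in electronic energy at ωB97M-V/def2-TZVP//B3LYP-D3(BJ)/def2-SVP in the gas phase, unless something else is named, and a barrier is counted from the separated molecules. The calculation gives a barrier in electronic energy above the separated molecules at ωB97M-V/def2-TZVP//B3LYP-D3(BJ)/def2-SVP in the gas phase that comes to 15.6 kcal/mol. On the height of this climb, the blind forecast of 22.0 kcal/mol for the barrier in electronic energy above the separated molecules at ωB97M-V/def2-TZVP//B3LYP-D3(BJ)/def2-SVP in the gas phase was 6.4 kcal/mol too high. The ring closure itself comes with a reaction energy of -30.9 kcal/mol in electronic energy between the separate, relaxed molecules of the two sides at ωB97M-V/def2-TZVP//B3LYP-D3(BJ)/def2-SVP in the gas phase.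

What remains is where the saddle point lies between the two ends of the path, and this is read from the bonding. Throughout, by bond order is meant the Wiberg bond order in the IAO basis, by charge the IAO charge, at B3LYP-D3(BJ)/def2-SVP. In the computed structure N3-C2 stands at 40% of its change in bond order at the transition state, and N7-C6 stands at 28% of its change in bond order. On average the two forming bonds stand at 34% of their change in bond order. The three other bonds of the ring appear as C2-C6 with a bond order of 1.48, N3-N9 with a bond order of 1.42 and N9-N7 with a bond order of 2.15. As to the position of the saddle point, the blind forecast that the transition state would be central does not hold: the saddle point is early.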